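Start with the groups at the reacting atoms, and keep this drawing in front of you: `CC[C:7]#[N+:9][N-:3]C.CCO[C:4]#[CH:8]>>CCO[c:4]1[c:7](CC)[n:9][n:3](C)[cH:8]1`. The step drawn here, read from left to right, is a 1,3-dipolar cycloaddition of a nitrile imine to an alkyne.

What sits on the nitrile imine? Its carbon, C7, carries an ethyl group, and its terminal nitrogen, N3, carries a methyl group and the formal negative charge. N9, between them, carries the formal positive charge and no substituent. And on the alkyne? You find an ethoxy group on C4, bonded through its oxygen, and a single hydrogen on C8. Which new bonds must you draw? There are two: C7-C4 forms between the ethyl-bearing carbon and the ethoxy-bearing carbon, and N3-C8 forms between the methyl-bearing nitrogen and the hydrogen-bearing carbon. What of the triple bonds? C7-N9 and C4-C8 are drawn as triple bonds in the reactants and as ring bonds in the product. And the product itself? You are looking at a five-membered ring with two adjacent nitrogens, neither of which carries a formal charge.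

The geometries are those optimised in the gas phase, and a solvent model enters by single-point energies on them; the level is B3LYP-D3(BJ)/def2-SVP throughout, and the kind of energy is electronic; as its zero a barrier has the separated molecules. For this step the calculation gives a barrier of 3.9 kcal/mol in the gas phase and of 6.1 kcal/mol in a conductor-like polarizable continuum model of acetonitrile; that makes a shift of +2.2 kcal/mol. In the class as counted, 341 steps, this change of medium moves the barrier by +2.1 kcal/mol in the median; +1.3 kcal/mol to +3.1 kcal/mol covers eight of ten steps; this step is one of the counted; it lies within that span. For a further step that belongs to this class, the barrier in the gas phase plus 2.1 kcal/mol serves as the estimate of the one in the conductor-like model of acetonitrile, the margin being 1.0 kcal/mol (so far does the span reach from its median); the margin tells how well the one medium's barrier can stand in for the other's, nothing on the continuum model's accuracy. Taking this step as the case, 3.9 kcal/mol plus 2.1 kcal/mol is 6.0 kcal/mol; in the conductor-like model of acetonitrile the calculation finds 6.1 kcal/mol, a distance of 0.1 kcal/mol, inside the margin; without the 2.1 kcal/mol of the rule the gap is 2.2 kcal/mol.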